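What can be read off the drawing before any number is asked for? The reactant `[H]/[N:6]=[CH:5]/C[O:1][C:4](C)(C)[CH3:7]` is a tert-butyl ether. O1 carries on one side the quaternary carbon C4, with its three methyl groups, of which C7 is one. On the other side O1 carries a methylene group, and that methylene group is bonded to the imine carbon C5, which is double-bonded to N6. N6 bears one hydrogen.

The products are `C[C:4](C)=[CH2:7]` and `C1[O:1][CH:5]1[NH2:6]`. Setting the two drawings side by side gives the list of changes. N6-H7 forms and C5-O1 forms. C7-H7 breaks and C4-O1 breaks. C4-C7 rises to a double bond, and C5-N6 drops to a single bond. O1, C5 and the methylene carbon between them make up a three-membered ring in the product, with an amino group on C5. The reacting atoms H7, C7, C4, O1, C5 and N6 form a ring of six atoms at the transition state.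

Four bonds made and broken in one step: what has to be known about each? To begin with, how long is each of them at the saddle point? The calculation gives 1.23 Å for N6-H7 and 2.22 Å for C5-O1 and 1.48 Å for C7-H7 and 2.13 Å for C4-O1 at the transition state.

What measure can be put beside the distances? A word on terms: by bond order is meant the Wiberg bond order in the IAO basis, by charge the IAO charge, at B3LYP-D3(BJ)/def2-SVP on the data set's geometries. How much of the two old bonds is left? On that measure the bond order of C7-H7 at the transition state, 0.35, and that of C4-O1, 0.31, are about the same, and C4-O1 and C7-H7 are about equally far along at the transition state. And the two new bonds, do they stand alike? Here the bond order of C5-O1 at the transition state, 0.19, is smaller than that of N6-H7, 0.52. As shares of the change, N6-H7 has made 56% of its change in bond order at the transition state, and C5-O1 has made 16% of its change in bond order. The ring closure can also be held against the ether cleavage at the same oxygen: C4-O1 is further along than C5-O1 at the transition state.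

Where does the charge sit at the two atoms of the ether bond? The calculation gives a charge of -0.61 e on O1 at the transition state and a charge of 0.22 e on C4.

Which side does the saddle point look like? By the calculation, the four forming and breaking bonds have made 50% of their change in bond order on average, and this is a central transition state.

Only now do the energies come in, and a convention is needed to read them: what follows is electronic energy at B3LYP-D3/TZVP in the gas phase wherever nothing else is named, with each barrier counted from the reactant as the data set optimised it on its own. The RGD1 data set gives the energies, at B3LYP-D3/TZVP; ours, on the set's geometries, are the bond orders and charges, at B3LYP-D3(BJ)/def2-SVP; the set assigned the saddle point to this reaction with a trained classifier, and it reports no path followed from it at a DFT level. How high is the climb? The calculation gives a barrier of 61.8 kcal/mol in electronic energy at B3LYP-D3/TZVP in the gas phase (above the reactant as the data set optimised it on its own). How do the two sides compare? The calculation gives a reaction energy of 27.9 kcal/mol in electronic energy at B3LYP-D3/TZVP in the gas phase (between the molecules of the two sides, each as the data set optimised it on its own). And the way back, with the alkene and the aminated three-membered ring as the reacting pair? For that the calculation gives a 33.8 kcal/mol reverse barrier in electronic energy at B3LYP-D3/TZVP in the gas phase (above the separate products, each as the data set optimised it on its own).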